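The ring in which the bonds change at the saddle point of `F[C:4](=[CH2:9])[CH:3]=[O:7].CCO[CH:6]=[CH2:8]>>CCO[C@H:6]1[O:7][CH:3]=[C:4](F)[CH2:9][CH2:8]1` has six atoms, O7, C3, C4, C9, C8 and C6, and the shape is exo, with ethoxy as the reference group. The step drawn here, read from left to right, is a hetero-Diels-Alder reaction of a heterodiene with an alkene. The heterodiene is `[CH2:9]=[C:4](F)[CH:3]=[O:7]`, and its four reacting atoms run from the carbonyl oxygen O7 through C3 and C4 to C9. C3 is the aldehyde carbon and bears one hydrogen, C4 bears the fluorine, and C9 is a methylene end. The alkene is `[CH2:8]=[CH:6]OCC`, an enol ether whose C6 bears the ethoxy group and one hydrogen and whose C8 is a methylene end. Two bonds form: C9-C8 joins the two methylene ends, and O7-C6 joins the carbonyl oxygen to the ethoxy-bearing carbon. C3-O7, C9-C4 and C8-C6 each drop to a single bond, while C4-C3 rises to a double bond. The product `CCO[C@@H:6]1[CH2:8][CH2:9][C:4](F)=[CH:3][O:7]1` has a new six-membered ring with one oxygen in it. There C6 bears O7, C8, the ethoxy group and one hydrogen, C9 and C8 are linked methylene groups, and the new double bond carries the fluorine at C4 and one hydrogen at C3, with O7 on C3.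

One level throughout, B3LYP-D3(BJ)/def2-SVP, geometries and harmonic frequencies included; 298.15 K, ideal gases at 1 atm each; in this class two molecules meet at the saddle point; each barrier is taken from the separated molecules. To the electronic barrier are added the changes in zero-point energy and thermal enthalpy and the entropy term, which is minus the temperature times the change in entropy. This step's barrier goes from 12.2 kcal/mol in electronic energy to 26.5 kcal/mol in free energy: by +14.3 kcal/mol. +13.2 kcal/mol is the entropy term by itself: where two molecules moved and turned freely, one unit does so at the saddle point, and the rest has become vibration. +14.6 kcal/mol is the median correction over 153 of the class's steps, and +13.8 kcal/mol to +15.5 kcal/mol holds four in five of them; the step told here lies inside that range. Adding 14.6 kcal/mol to the electronic barrier of each of these steps gave the one in free energy to within 0.9 kcal/mol in at least four cases in five: the margin to keep. On this step the rule predicts 26.8 kcal/mol, the calculation finds 26.5 kcal/mol, 0.3 kcal/mol away, inside the margin. This step's electronic barrier is better taken from ωB97M-V/def2-TZVP, which on the same geometries gives 20.5 kcal/mol.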